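Drawn as `c1(O)ccc([c:9]c1NC(=O)COc1ccccc1)OC[CH:2]=[CH2:4]>>N(c1[c:9]2c(ccc1O)OC[C@H:2]2[CH2:4])C(COc1ccccc1)=O`, the step places C9 between the ring carbon that bears the amide nitrogen and the ring carbon that bears the allyloxy oxygen. C2 is the internal alkene carbon of the allyl group, and C4 is its terminal methylene. The hydroxyl group sits on the ring carbon next to the amide-bearing carbon. One bond forms, C2-C9, and C4-C2 falls to a single bond. The step is a closure of a five-membered ring by an aryl radical on an allyl group.

The forecaster reasoned that an aryl radical would be highly reactive, with its unpaired electron in an in-plane orbital and without delocalisation. It argued that trading a pi bond for a stronger sigma bond should give an early transition state and a low barrier. The forecaster argued that the short tether would force the allyl group to twist out of the ring plane. That twist should cost the ether oxygen its conjugation with the ring. The forecaster thought this loss of conjugation the main source of the barrier. The forming bond should stay long at an early transition state, though the short tether should keep it from being very long.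

The alkene shows C4-C2 measuring 1.33 Å at the reactant end of the path. The calculation locates C2-C9 at 2.32 Å at the saddle, beside C4-C2 at 1.34 Å in the transition structure. The guess of 2.32 Å for C2-C9 turned out right to the printed digit. The ring-closed structure carries a C2-C9 distance of 1.52 Å at the path's end and C4-C2 at 1.48 Å at the product end of the path.

The energies and coordinates were produced by a neural network potential, OrbMol v2. For the energies, the measure is gas-phase electronic energy, from the minimum on the reactant side. The climb to the saddle point comes out as a barrier of 1.4 kcal/mol. The blind forecast of 5.5 kcal/mol for the barrier turned out 4.1 kcal/mol too high. The ring closure as a whole carries a reaction energy of -34.3 kcal/mol between the minima at either end. A single initial conformer underlies the barrier. The potential approximates ωB97M-V/def2-TZVPD.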